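Exam question: for the step `COC(=O)c1ccccc1[C:4]1=[CH:9][C:6](=[O:10])[C:2](=[O:8])[O:7]1>>COC(=O)c1ccccc1[C:4]([CH:9]=[C:6]=[O:10])=[O:7].[C-:2]#[O+:8]`, how high is the barrier, how long are the two breaking bonds at the transition state, and where on the path does that transition state stand?

The forecaster pictured the ring giving up C2 with O8 as carbon monoxide and the remaining ring atoms unfolding into an open chain. It reasoned that O8 could stabilise the departing carbon monoxide once one bond had largely gone. The forecaster reasoned that breaking C2-C6 would leave a carbanion-like centre at C6. It mistakenly took that charge to spread by conjugation onto O10 and through C9 toward O7 and the aryl group on C4, though a lone pair left at C6 would lie in the ring plane, outside the π system. Breaking O7-C2 instead would place negative charge on O7 and leave an acylium-like carbon, and the forecaster judged that less favourable. From this the forecaster expected C2-C6 to be already long at the transition state and O7-C2 to be only modestly stretched past a normal lactone length. The forecaster judged that one bond far advanced and the other barely begun would make a central transition state overall. The forecaster inferred its barrier from the heating that this loss of carbon monoxide was thought to need.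

As drawn, from left to right, this step is a loss of carbon monoxide from a furan-2,3-dione to an alpha-oxoketene.

The drawn ring has five members. In the drawn reactant, C4 carries the aryl ring with its ortho ester group and a double bond to C9, C6 carries O10, and C2 carries O8. Two bonds break, O7-C2 and C2-C6, and C2 leaves with O8 as the carbon monoxide on the right-hand side. O7-C4 rises to a double bond, C6-C9 rises to a double bond, C2-O8 rises to a triple bond and C9-C4 drops to a single bond.

The geometry comes ahead of the energy. The calculation starts the path with O7-C2 at 1.39 Å at the reactant end of the path and C2-C6 at 1.56 Å. The saddle point carries a single imaginary frequency of 276i cm-1. Of the stretching of the two breaking bonds in the imaginary mode, C2-C6 makes up 63%. The optimised structure there has O7-C2 at 2.06 Å at the transition state. The forecast of 1.56 Å for O7-C2 came out 0.50 Å too short. Its partner bond at C2 comes with C2-C6 at 2.07 Å. The forecast of 2.05 Å for C2-C6 came out 0.02 Å too short, which counts as a hit.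

Now the height of the climb: the level is ωB97M-V/def2-TZVP//B3LYP-D3(BJ)/def2-SVP in the gas phase and the energies are given in electronic energy, unless something else is named; a barrier is counted from the reactant at its lowest located minimum. With the saddle point and the minima on both sides kept as optimised at B3LYP-D3(BJ)/def2-SVP, the barrier in electronic energy above the reactant at its lowest located minimum in the gas phase comes to 27.9 kcal/mol at B3LYP-D3(BJ)/def2-SVP, 24.1 kcal/mol at B3LYP-D3(BJ)/def2-TZVP, 30.7 kcal/mol at M06-2X/6-31G(d), 29.2 kcal/mol at ωB97X-D/def2-TZVP and 27.6 kcal/mol at ωB97M-V/def2-TZVP. The blind forecast of 31.0 kcal/mol for the barrier in electronic energy above the reactant at its lowest located minimum at ωB97M-V/def2-TZVP//B3LYP-D3(BJ)/def2-SVP in the gas phase came out 3.4 kcal/mol too high. The reaction itself comes with a 14.4 kcal/mol reaction energy in electronic energy between the separate, relaxed molecules of the two sides at ωB97M-V/def2-TZVP//B3LYP-D3(BJ)/def2-SVP in the gas phase.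

That leaves the state of the bonds, and charges are IAO charges and bond orders are Wiberg bond orders in the IAO basis, at B3LYP-D3(BJ)/def2-SVP. The two bonds at C2 stand at a bond order of 0.25 for O7-C2 at the transition state and a bond order of 0.37 for C2-C6. The departing carbon and its oxygen have a bond order of 2.39 for C2-O8. The chain left behind shows a bond order of 1.58 for O7-C4, a bond order of 1.44 for C6-C9 and a bond order of 1.21 for C9-C4. At its ketene end the calculation has a bond order of 1.95 for C6-O10.

How far along the path does that put the saddle point? O7-C2 has made 75% of its change in bond order, and C2-C6 has made 58% of its change in bond order. On average the two breaking bonds stand at 66% of their change in bond order. Along the path the bonds change in one stage, and along the path C2-C6 lags behind O7-C2. The blind forecast that the transition state would be central does not hold: the saddle point is late.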